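A: Two furan rings share one carbon of a four-membered carbon ring, and that frame runs through the whole step `c1coc(C2(c3ccco3)C[C:9](=[O+:4][O-:7])C2)c1>>c1coc(C2(c3ccco3)C[C:9]3(C2)[O:7][O:4]3)c1`. Two methylene groups join that shared carbon to C9. C9 carries O4, and O4 carries O7 at the end of the chain. O4 bears the formal plus charge and O7 the formal minus charge.

B: And the right-hand side?

A: There the oxygens sit in a three-membered ring with one carbon. C9-O7 forms, and C9-O4 drops to a single bond. The furan rings stay on their carbon, and the four-membered ring stays as drawn. As drawn, from left to right, this step is a closure of a carbonyl oxide to a dioxirane.

B: How high is the saddle point between these two ends? Which number do we call the barrier once the kind of energy changes? How far apart do those numbers lie?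

A: Start from the bare energy. What follows is electronic energy at ωB97M-V/def2-TZVP on geometries from B3LYP-D3(BJ)/def2-SVP in the gas phase, with each barrier counted from the reactant at its lowest located minimum, wherever nothing else is named. For this closure the calculation finds a 17.3 kcal/mol barrier at ωB97M-V/def2-TZVP//B3LYP-D3(BJ)/def2-SVP in the gas phase, in electronic energy, above the reactant at its lowest located minimum.

B: Now add the zero-point energy to that. Where does the saddle point stand?

A: The closure then has a 16.3 kcal/mol barrier at ωB97M-V/def2-TZVP//B3LYP-D3(BJ)/def2-SVP in the gas phase, in electronic energy with zero-point energy, above the reactant at its lowest located minimum.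

B: And the next kind, enthalpy?

A: Here the closure has a 16.0 kcal/mol barrier at ωB97M-V/def2-TZVP//B3LYP-D3(BJ)/def2-SVP in the gas phase, in enthalpy, above the reactant at its lowest located minimum. Beside this, going from electronic energy to enthalpy at B3LYP-D3(BJ)/def2-SVP in the gas phase lowers the barrier, counted from the reactant at its lowest located minimum, by 1.3 kcal/mol.

B: Free energy comes next. What is its value for this step?

A: Free energy brings a 16.7 kcal/mol barrier at ωB97M-V/def2-TZVP//B3LYP-D3(BJ)/def2-SVP in the gas phase, in free energy (harmonic, 1 atm), above the reactant at its lowest located minimum.

B: How far does that correction itself move the barrier?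

A: Going from electronic energy to free energy (harmonic, 1 atm) at B3LYP-D3(BJ)/def2-SVP in the gas phase moves the barrier, counted from the reactant at its lowest located minimum, by 0.6 kcal/mol: the two values count as about the same.

B: What happens when the low modes get their own treatment?

A: Treated that way, the step has a 16.6 kcal/mol barrier at ωB97M-V/def2-TZVP//B3LYP-D3(BJ)/def2-SVP in the gas phase, in free energy (low modes after Grimme, 1 atm), above the reactant at its lowest located minimum.

B: That leaves the standard state. What does the term mean?

A: The standard state of a free energy for a dissolved species is the reference concentration at which that free energy is counted.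

B: What does the step show on that footing?

A: The harmonic treatment gives a 16.7 kcal/mol barrier at ωB97M-V/def2-TZVP//B3LYP-D3(BJ)/def2-SVP in the gas phase, in free energy (harmonic, 1 M), above the reactant at its lowest located minimum. The Grimme treatment gives a 16.6 kcal/mol barrier at ωB97M-V/def2-TZVP//B3LYP-D3(BJ)/def2-SVP in the gas phase, in free energy (low modes after Grimme, 1 M), above the reactant at its lowest located minimum.

B: Where does the step lead, once the new ring has closed?

A: The closure has a -21.5 kcal/mol reaction energy at B3LYP-D3(BJ)/def2-SVP in the gas phase, in electronic energy, between the minima at the two ends of the path. The step has a -25.5 kcal/mol reaction energy at ωB97M-V/def2-TZVP//B3LYP-D3(BJ)/def2-SVP in the gas phase, in electronic energy, between the minima at the two ends of the path.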